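The bonds that change in `C[Si](C)(C)C[C:4]([N-:1][N+:7]#[C:2]C)=[O:5]>>C[Si](C)(C)C[c:4]1[n:1][n:7][c:2](C)[o:5]1` are C2-O5, which has to be made, and N1-C4, C2-N7 and C4-O5, which change their order. As drawn, from left to right, this step is a ring closure of an N-acyl nitrile imine to a 1,3,4-oxadiazole.

The reactant is an open chain in which O5, C4, N1, N7 and C2 stand in that sequence. C4 is a carbonyl carbon: it carries O5 through a double bond, N1 through a single bond, and a methylene group as its third substituent. That methylene group is joined to a silicon atom bearing three methyl groups, which makes the whole substituent a trimethylsilylmethyl group. Neither the methylene carbon nor the silicon atom is among the atoms whose bonds change. N1 carries the formal negative charge and is bonded to C4 and N7. N7 carries the formal positive charge and is joined to C2 by a triple bond. C2 bears a methyl group. The two formal charges stand on neighbouring nitrogen atoms, and the molecule as a whole is neutral. The two ends of the chain are O5 and C2.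

C2-O5 forms and joins these two ends. Written with localised bonds, the product shows three further changes: N1-C4 rises to a double bond, C4-O5 drops to a single bond, and C2-N7 drops from a triple bond to a double bond. The new ring has five members: one oxygen atom, two nitrogen atoms and two carbon atoms. It carries no formal charges. C2 keeps its methyl group and C4 its trimethylsilylmethyl group.

In this class one molecule passes through the saddle point; level, geometries and harmonic frequencies: B3LYP-D3(BJ)/def2-SVP, gas phase; both barriers count from the reactant at its lowest located minimum. Vibrations keep half a quantum each even at absolute zero: the zero-point energy; its change on the way to the saddle point goes into the barrier. 6.5 kcal/mol in electronic energy, 6.0 kcal/mol with zero-point energy: a correction of -0.5 kcal/mol. Over 97 counted reactions of the class: a median of -0.4 kcal/mol, -0.5 kcal/mol to -0.3 kcal/mol for four in five. A margin of 0.1 kcal/mol around the electronic barrier less 0.4 kcal/mol took in at least four in five of these reactions: keep it for a further reaction. What the median correction gives here, 6.1 kcal/mol, misses the computed 6.0 kcal/mol by 0.1 kcal/mol: inside the margin.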